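The propanoyl member: `CCC(=O)C(C)(C)[C:4]#[CH:2].C[S:7][OH:9]>>CCC(=O)C(C)(C)/[CH:4]=[CH:2]/[S@:7](C)=[O:9]`. The 3-furyl member: `CC(C)(c1ccoc1)[C:4]#[CH:2].C[S:7][OH:9]>>CC(C)(c1ccoc1)/[CH:4]=[CH:2]/[S@@:7](C)=[O:9]`. Taken from left to right as drawn, each of the two reactions is a syn addition of a sulfenic acid to an alkyne over five centres, giving the vinyl sulfoxide.

One group separates the two reactions: the propanoyl member carries a propanoyl group where the 3-furyl member carries a 3-furyl group, a five-membered ring with one oxygen. Left-hand side, each member: two separate molecules, a terminal alkyne and the sulfenic acid. C2 is the end carbon of the alkyne, with its hydrogen, and C4 the inner one; in the acid, S7 bears a methyl group and O9 bears H9. Right-hand side, each member: one molecule, the vinyl sulfoxide. The bond changes are the same in both. New on the right-hand side: C4-H9 and C2-S7. Gone from the left-hand side: O9-H9. C4-C2 is drawn triple on the left-hand side and double on the right-hand side, and the sulfur-oxygen bond is drawn single on the left-hand side and double on the right-hand side. Now the changed group. It stands on neither C4 nor C2. C4 is bonded to a carbon with two methyl groups, and the group is attached to that carbon, one carbon away from C4, on the left-hand side and the right-hand side alike.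

At neither level is a structure relaxed again: reactants and products stand as optimised at B3LYP-D3(BJ)/def2-SVP; a reaction energy is, for both members, the difference between the separate, relaxed molecules of the two sides, left-hand side subtracted from right-hand side; the four reaction energies are electronic energies, computed for the gas phase; lower means further towards the negative; at 1.0 kcal/mol or less apart, two reaction energies are too close to call. Taken at B3LYP/def2-SVP, the reaction energy is -19.1 kcal/mol in the propanoyl member's case and -20.6 kcal/mol in the 3-furyl member's: the 3-furyl member is lower in reaction energy by 1.5 kcal/mol. At B3LYP-D3(BJ)/def2-SVP the reaction energy of the propanoyl member is -25.5 kcal/mol and that of the 3-furyl member -27.4 kcal/mol; the two differ by 1.9 kcal/mol, with the 3-furyl member the lower. On paper, the 3-furyl member's reaction forwards and the propanoyl member's backwards add up to an exchange, whose energy is the 3-furyl member's reaction energy less the propanoyl member's. As the level changes, the propanoyl member's reaction energy shifts by -6.4 kcal/mol, the 3-furyl member's by -6.8 kcal/mol; the difference between the two changes by 0.4 kcal/mol, from -1.5 kcal/mol to -1.9 kcal/mol. In this class, where 279 pairs of 200 reactions are counted, a reaction energy shifts by 6.6 kcal/mol in the median, a difference by 0.4 kcal/mol (sizes only); eight in ten differences change by 0.9 kcal/mol at most; for the 184 pairs that can be ranked at B3LYP/def2-SVP, the ranking at B3LYP-D3(BJ)/def2-SVP is the same in 170, reversed in none and too close to call in 14; this pair is one of the pairs counted for the class. For one more pair from the class, no correction is applied: the difference at B3LYP/def2-SVP is taken over at B3LYP-D3(BJ)/def2-SVP, and eight times out of ten that misses by 0.9 kcal/mol or less; of the 184 ranked pairs the ranking survives in 170; a difference changes by 0.4 kcal/mol in the median, a reaction energy on its own shifts by 6.6 kcal/mol: at least twice as much; whether either level is right in itself, these counts do not say. This pair: a change of 0.4 kcal/mol in the difference, within the 0.9 kcal/mol that covers eight pairs in ten; and the 3-furyl member keeps the lower reaction energy from B3LYP/def2-SVP to B3LYP-D3(BJ)/def2-SVP.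

How often such an estimate holds was counted on some computed cases of the class; for further cases it may hold less often.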